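A: One bond has to break in `CC(C)(C)[C@@:3]1(F)[CH:1]=[CH:9][C:7]1=O>>CC(C)(C)/[C:3](F)=[CH:1]\[CH:9]=[C:7]=O`, and that bond is C7-C3. The drawing shows no bond forming.

B: What else changes between the two sides as drawn?

A: C7-C9 rises to a double bond, and C1-C3 rises to a double bond. C9-C1 drops to a single bond.

B: And the ring?

A: The reactant holds a four-membered ring, and the product holds no ring at all.

B: Where do the substituents end up?

A: C3 carries the fluorine and the tert-butyl group on both sides. On the right, C7 is double-bonded both to C9 and to its oxygen.

B: What do we call this step?

A: As drawn, from left to right, this step is an electrocyclic ring opening of a cyclobutenone to a vinylketene.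

B: How high is the saddle point, then? And is its height one number, or several, once the level and the medium are varied?

A: Let me set the terms. In this text, here the level is ωB97M-V/def2-TZVP//B3LYP-D3(BJ)/def2-SVP in the gas phase, energies are told in electronic energy and a barrier is measured from the reactant at its lowest located minimum, save where something else is named. The calculation finds a barrier of 30.2 kcal/mol at ωB97M-V/def2-TZVP//B3LYP-D3(BJ)/def2-SVP in the gas phase, in electronic energy, above the reactant at its lowest located minimum.

B: What do other levels give on the same geometries?

A: Level after level on the same structures (the saddle point and the minima on both sides, from B3LYP-D3(BJ)/def2-SVP), the barrier in electronic energy above the reactant at its lowest located minimum in the gas phase reads 26.4 kcal/mol at B3LYP-D3(BJ)/def2-SVP, 26.8 kcal/mol at B3LYP/6-31G(d), 25.3 kcal/mol at B3LYP-D3(BJ)/def2-TZVP, 29.3 kcal/mol at M06-2X/def2-TZVP and 30.2 kcal/mol at ωB97M-V/def2-TZVP.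

B: Counted against the level of the geometry, what does each shift come to?

A: Take them one at a time. Going from B3LYP-D3(BJ)/def2-SVP to B3LYP/6-31G(d)//B3LYP-D3(BJ)/def2-SVP, in electronic energy in the gas phase, moves the barrier, counted from the reactant at its lowest located minimum, by 0.4 kcal/mol: the two values count as about the same. Next, going from B3LYP-D3(BJ)/def2-SVP to B3LYP-D3(BJ)/def2-TZVP//B3LYP-D3(BJ)/def2-SVP, in electronic energy in the gas phase, lowers the barrier, counted from the reactant at its lowest located minimum, by 1.1 kcal/mol. Then, going from B3LYP-D3(BJ)/def2-SVP to M06-2X/def2-TZVP//B3LYP-D3(BJ)/def2-SVP, in electronic energy in the gas phase, raises the barrier, counted from the reactant at its lowest located minimum, by 2.9 kcal/mol.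

B: Does a continuum medium move the saddle point's height as well?

A: Three continuum cases are on hand. Going from the gas phase to a conductor-like polarizable continuum model of acetonitrile at B3LYP-D3(BJ)/def2-SVP, in electronic energy, raises the barrier, counted from the reactant at its lowest located minimum, by 1.6 kcal/mol. Next, going from the gas phase to the SMD (solvation model based on density) continuum model of acetonitrile at B3LYP-D3(BJ)/def2-SVP, in electronic energy, raises the barrier, counted from the reactant at its lowest located minimum, by 1.8 kcal/mol. Then, going from the gas phase to a conductor-like polarizable continuum model of toluene at B3LYP-D3(BJ)/def2-SVP, in electronic energy, moves the barrier, counted from the reactant at its lowest located minimum, by 0.9 kcal/mol: the two values count as about the same.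

B: Where does the step lead?

A: The path ends with a 2.5 kcal/mol reaction energy at ωB97M-V/def2-TZVP//B3LYP-D3(BJ)/def2-SVP in the gas phase, in electronic energy, between the minima at the two ends of the path. The geometry's own level shows a -0.6 kcal/mol reaction energy at B3LYP-D3(BJ)/def2-SVP in the gas phase, in electronic energy, between the minima at the two ends of the path.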